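How high is the barrier for `COC(=O)[N-:4][N+:2](C)=[CH2:5].C[C:7]#[C:3]C(F)F>>COC(=O)[N:4]1[N:2](C)[CH2:5][C:7](C)=[C:3]1C(F)F`, and what does its transition state look like?

Let me start where the forecaster started. The forecaster reasoned that the ester group on N4 would pull the negative charge into its carbonyl and leave N4 a reluctant nucleophile.

Before we follow that thought further, take a moment with the drawing. The step drawn here, read from left to right, is a 1,3-dipolar cycloaddition of an azomethine imine to an alkyne. Partner A is `[CH2:5]=[N+:2](C)[N-:4]C(=O)OC`, which bears N2, N4 and C5, and partner B is `C[C:7]#[C:3]C(F)F`, which bears C3 and C7. Two bonds form in the drawing, C5-C7 and N4-C3. The drawn product carries a five-membered ring. In that ring N2 keeps its methyl group and N4 its ester group, while C7 keeps its methyl group and C3 its difluoromethyl group.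

Now back to the forecaster. It reasoned that C5 should be a good electrophilic end, because it stands next to the cationic N2. The forecaster argued that the difluoromethyl group would withdraw electrons from C3. It expected C7, the carbon with the methyl group, to be the more nucleophilic end of the triple bond, which is probably mistaken, since these two groups would usually make C3 the more nucleophilic end. On the forecaster's premise, C7 should then reach toward C5 ahead of the closure between nitrogen and carbon. The forecaster concluded that C5-C7 would be the shorter distance at the transition state and N4-C3 the longer one. Both bonds should be engaged and still stretched well beyond their final lengths, and that led the forecaster to expect a central transition state.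

For the barrier, the forecaster reasoned that the dipole would be fairly reactive and that the alkyne's orbitals should match it well. It expected an internal alkyne to cost some free energy in the gas phase. The forecaster thought that the ester group would add to the cost of engaging N4.

Now let us open the calculation and take one question at a time. The path runs in one stage, and the saddle point has a single imaginary frequency of 320i cm-1. The first distance to look at in this structure is the carbon-carbon one, with C5-C7 at 2.23 Å at the transition state. The forecast of 2.15 Å for C5-C7 came out 0.08 Å too short, which counts as a hit. The saddle point also has N4-C3 at 2.30 Å. The forecast of 2.45 Å for N4-C3 came out 0.15 Å too long, which counts as a hit. For comparison, the finished ring has C5-C7 at 1.52 Å at the product end of the path and N4-C3 at 1.42 Å.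

Distances are one measure, and bond orders are another: bond orders are Wiberg bond orders in the IAO basis and charges are IAO charges, at B3LYP-D3(BJ)/def2-SVP. The transition state shows a C5-C7 bond order of 0.30 at the transition state and an N4-C3 bond order of 0.23. Among the bonds already present, the same structure has a C5-N2 bond order of 1.43 and a C7-C3 bond order of 2.46. C5-C7 has made 30% of its change in bond order, and N4-C3 has made 22% of its change in bond order. The two forming bonds have made 26% of their change in bond order on average, with a synchronicity of 0.85 at the transition state. Between the two molecules, partner A has given up 0.06 e of charge at the transition state. As to where the saddle point sits along the path, the blind forecast that the transition state would be central does not hold: the transition state is early.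

That leaves the energies, and one convention covers them: unless something else is named, barriers are counted from the complex of the two partners and given in free energy (harmonic, 1 atm), in the gas phase, at ωB97M-V/def2-TZVP//B3LYP-D3(BJ)/def2-SVP. The step as a whole comes with a -50.8 kcal/mol reaction energy at ωB97M-V/def2-TZVP//B3LYP-D3(BJ)/def2-SVP in the gas phase, in free energy (harmonic, 1 atm), between the minima at the two ends of the path. For the climb itself, here is the calculation across its methods. On the geometries optimised at B3LYP-D3(BJ)/def2-SVP, the saddle point's and those of the minima on both sides, the barrier in free energy (harmonic, 1 atm) above the complex of the two partners in the gas phase comes to 13.5 kcal/mol at B3LYP-D3(BJ)/def2-SVP, 15.3 kcal/mol at M06-2X/6-31G(d), 11.7 kcal/mol at PBE0-D3(BJ)/def2-SVP, 13.3 kcal/mol at PBE0-D3(BJ)/def2-TZVP and 16.2 kcal/mol at ωB97M-V/def2-TZVP. The blind forecast of 20.0 kcal/mol for the barrier in free energy (harmonic, 1 atm) above the complex of the two partners at ωB97M-V/def2-TZVP//B3LYP-D3(BJ)/def2-SVP in the gas phase came out 3.8 kcal/mol too high.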